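`C[C@H:1]1[C:5](Cc2ccccc2)=[CH:9][CH2:7][S:6]1(=O)=O`

Look first at what you can read off the ring as drawn. C1 carries a methyl group and C5 carries a benzyl group. C7 is a plain methylene, C9 bears one hydrogen, and S6 bears two oxygens. The ring has five members. Here is the step: `C[C@H:1]1[C:5](Cc2ccccc2)=[CH:9][CH2:7][S:6]1(=O)=O>>C/[CH:1]=[C:5](\Cc1ccccc1)[CH:9]=[CH2:7].O=[S:6]=O`. The step drawn here, read from left to right, is a cheletropic loss of sulfur dioxide from a 3-sulfolene to a diene.

Compare the two sides and you can name the changes. Two bonds break, C1-S6 and C7-S6. C5-C9 drops to a single bond, while C1-C5 and C9-C7 rise to double bonds.

What might you reason from the structures alone? The forecaster reasoned that the path should have one stage, because a species with only one of the two bonds cut would lie too high in energy. The forecaster argued that the methyl group would help C1 carry the developing radical character, and that C1-S6 would therefore be the weaker bond and would stretch ahead of C7-S6. The forecaster judged that the transition state would be central, because the step would release a very stable small molecule and gain conjugation. The forecaster guessed a barrier slightly below that of an unsubstituted parent, owing to the methyl and benzyl groups.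

Now let us walk along the path. Energies are given in electronic energy at B3LYP-D3(BJ)/def2-SVP in the gas phase, unless something else is named, and a barrier is counted from the minimum at the reactant end of the path. By bond order is meant the Wiberg bond order in the IAO basis, by charge the IAO charge.

Begin with the two bonds to S6, C1-S6 and C7-S6: at 26% of the stretch of the path in which the bonds change the electronic energy at B3LYP-D3(BJ)/def2-SVP in the gas phase is 14.4 kcal/mol above the minimum at the reactant end of the path, with C1-S6 at 1.98 Å (bond order 0.62), C7-S6 at 2.11 Å (0.56).

Where does the transition state lie? The transition state lies at 49% of the stretch of the path in which the bonds change. The blind forecast that the transition state would be central holds: judged by how far the bond changes have come, the transition state is central.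

How high is that saddle point? The calculation gives a barrier of 20.4 kcal/mol in electronic energy above the minimum at the reactant end of the path at B3LYP-D3(BJ)/def2-SVP in the gas phase. Beside it stands a barrier of 33.9 kcal/mol in electronic energy above the minimum at the reactant end of the path at ωB97M-V/def2-TZVP//B3LYP-D3(BJ)/def2-SVP in the gas phase. On the height, the blind forecast of 34.0 kcal/mol for the barrier in electronic energy above the minimum at the reactant end of the path at B3LYP-D3(BJ)/def2-SVP in the gas phase lies 13.6 kcal/mol over the calculated value.

Do the two carbon-sulfur bonds change at one moment or one after the other? C7-S6 is half changed at 42% of the stretch of the path in which the bonds change, and C1-S6 is half changed at 51% of that stretch. As to the sequence, the blind forecast that C1-S6 would change before C7-S6 along the path has the numbers leaning against it: they put C7-S6 ahead, though not by enough on every measure for a firm call.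

Now take the profile as a whole: the forecast that the path would run in one stage holds: the path has a single stage.

Beyond the saddle point, return to C1-S6 and C7-S6: at 77% of the stretch of the path in which the bonds change the electronic energy at B3LYP-D3(BJ)/def2-SVP in the gas phase is 14.9 kcal/mol above the minimum at the reactant end of the path, with C1-S6 at 2.48 Å (bond order 0.17), C7-S6 at 2.76 Å (0.08). The point at 77% of that stretch is not the path's end: its energy stands 11.5 kcal/mol above the minimum at the product end of the path. The calculation closes with a reaction energy in electronic energy between the minima at the two ends of the path at B3LYP-D3(BJ)/def2-SVP in the gas phase that comes to 3.4 kcal/mol. For steps of this kind the more reliable ωB97M-V/def2-TZVP puts the reaction energy about 13 kcal/mol higher than B3LYP-D3(BJ)/def2-SVP does, which would make it about +16 kcal/mol for this step.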